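A: What can be said about this barrier before anything is computed for this molecule? I propose we start from the drawings alone.

B: Then read them to me.

A: The reactant is `CN(C)CC#N`, with labels `C[N:8](CC#N)[CH3:4]`. N8 is a neutral nitrogen with three carbon neighbours: two methyl groups and a methylene that bears the cyano group. H4 sits on C4, the carbon of one methyl group.

B: And the product?

A: `C[NH+:8](CC#N)[CH2-:4]`. The former H4 now stands on N8, which is drawn with a positive charge, and C4 is left as a methylene with a negative charge, still bonded to N8. The two charges sit on neighbouring atoms.

B: Which bonds must change?

A: Two. C4-H4 breaks, and N8-H4 forms. The bond between C4 and N8 is drawn single on both sides, and the rest of the skeleton is untouched.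

B: C4 and N8 are bonded to one another, so the hydrogen moves between neighbours. What ring do the reacting atoms make at the transition state?

A: A ring of three atoms: H4, C4 and N8.

B: Then how high is the climb? Give the convention before the value.

A: For what follows, the level is ωB97M-V/def2-TZVP//B3LYP-D3(BJ)/def2-SVP in the gas phase and the energies are given in electronic energy, unless something else is named; a barrier is counted from the minimum at the reactant end of the path. For this hydrogen shift the calculation finds a barrier of 82.3 kcal/mol in electronic energy above the minimum at the reactant end of the path at ωB97M-V/def2-TZVP//B3LYP-D3(BJ)/def2-SVP in the gas phase.

B: And where does the charged product lie?

A: The two ends of the path are separated by a reaction energy of 66.3 kcal/mol in electronic energy between the minima at the two ends of the path at ωB97M-V/def2-TZVP//B3LYP-D3(BJ)/def2-SVP in the gas phase. As for the place of the transition state on the path, the saddle point is late.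

B: Now back to your opening question. What do related reactions tell us, and what makes them related?

A: Here is the definition, and then the count.

What makes these reactions one class: N8-H4 forms, and C4-H4 breaks; one reactant molecule; the data set of Grambow, Pattanaik and Green, computed anew at B3LYP-D3(BJ)/def2-SVP. Nothing else is shared by rule.

The numbers of the class are counted over 52 of the reactions of this class from the data set of Grambow, Pattanaik and Green that we have computed anew, drawn by lot, each with a path of our own that joins its two ends.

B: What does that set give as an anchor?

A: It has a median barrier of the class of 75.6 kcal/mol in electronic energy above the minimum at the reactant end of the path. Toward the upper end stands a 90th-percentile barrier of the class of 88.3 kcal/mol. On the side of the reaction energies there is a median reaction energy of the class of 51.0 kcal/mol in electronic energy.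

B: That median is not this reaction's barrier. What comes out for our molecule when it is kept out of the count?

A: In that test, the class card's estimate of 75.3 kcal/mol for the barrier in electronic energy above the minimum at the reactant end of the path at ωB97M-V/def2-TZVP//B3LYP-D3(BJ)/def2-SVP in the gas phase, made without this reaction, came out 7.0 kcal/mol too low.

B: How well does this way of estimating do across the set?

A: The leave-one-out test yields a mean absolute error of 8.9 kcal/mol for the card's own estimate of the barrier in electronic energy (the median of the other members), each member left out in turn. Counted over the same set, for 10% of the members the left-out estimate lies within two kcal/mol of the calculated barrier.

B: Can the lengths of the two changing bonds be estimated in the same way?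

A: They can be tried. For the bond to nitrogen, the class card's estimate of 1.18 Å for N8-H4 at the transition state, made without this reaction, came out 0.07 Å too long. For the bond to carbon, the class card's estimate of 1.39 Å for C4-H4 at the transition state, made without this reaction, came out 0.09 Å too short.

B: Where do the edges of the spread lie for these two lengths?

A: The set shows a 10th-percentile N8-H4 length of 1.12 Å at the transition states of the class and a 90th-percentile C4-H4 length of 1.57 Å.

B: And the optimised saddle point of our own case?

A: Its geometry has N8-H4 at 1.11 Å and C4-H4 at 1.48 Å at the transition state.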